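Notes on the groups at the reacting atoms, read off the step as drawn: `O=c1o[cH:7][cH:3][cH:9][cH:8]1.CN(C)C(=O)[C:1](C)=[CH2:6]>>CN(C)C(=O)[C@:1]1(C)[C@H:7]2OC(=O)[C@H:8]([CH:9]=[CH:3]2)[CH2:6]1`. As drawn, from left to right, this step is a Diels-Alder reaction of a 2-pyrone with an alkene.

On the pyrone side, C7 carries one hydrogen and is bonded to the ring oxygen, while C8 carries one hydrogen and is bonded to the ring carbonyl carbon. C3 and C9 lie between them, each with one hydrogen. The pyrone `O=c1cccco1` is a six-membered ring of five carbons and one oxygen, with the carbonyl carbon next to that oxygen. The alkene `[CH2:6]=[C:1](C)C(=O)N(C)C` has a methyl group and a dimethylamide group on C1, and C6 is its methylene end.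

The product `CN(C)C(=O)[C@@:1]1(C)[CH2:6][C@H:8]2[CH:9]=[CH:3][C@@H:7]1OC2=O` is a bridged bicyclic lactone. Two bonds form: C8-C6 and C7-C1. C7 and C8 become the bridgeheads, joined by three bridges: C3 and C9; C1 and C6; the ring oxygen and the carbonyl carbon. Drawn with alternating bonds, the pyrone has double bonds at C3-C7 and C8-C9, and each drops to a single bond. C9-C3 rises to a double bond. C6-C1 drops to a single bond. No bond is drawn as breaking outright.

In the product, C1 holds the methyl group, the dimethylamide group, C6 and C7. C7 holds its hydrogen, the ring oxygen, C3 and C1. C8 holds its hydrogen, the carbonyl carbon, C9 and C6. C6 is a methylene link between C1 and C8. The drawing gives C1, C7 and C8 each a defined configuration.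

A reaction energy is the difference between the separate, relaxed molecules of the two sides; the geometries come from B3LYP-D3(BJ)/def2-SVP and stay the same at both levels; the energies are electronic, in the gas phase. At B3LYP/def2-SVP this step's reaction energy is -12.9 kcal/mol; at B3LYP-D3(BJ)/def2-SVP it is -24.2 kcal/mol; the shift is -11.3 kcal/mol. Over 317 counted steps of this class, shifts run from -12.2 kcal/mol to -8.8 kcal/mol in eight cases of ten, with a median of -10.4 kcal/mol; among those counted, this step lies inside that span. For a further step in this class, the estimate of the reaction energy at B3LYP-D3(BJ)/def2-SVP is the value at B3LYP/def2-SVP less 10.4 kcal/mol, give or take 1.8 kcal/mol, as far as that span reaches from the median; what the margin covers is the shift's spread among the counted steps, not the error of either level. Applied to this step, the rule turns -12.9 kcal/mol into -23.3 kcal/mol (less 10.4 kcal/mol); the calculation at B3LYP-D3(BJ)/def2-SVP has -24.2 kcal/mol; the difference, 0.9 kcal/mol, is inside the margin.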